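Which groups sit at the reacting atoms of `[CH:6]#[N+:9][CH2-:3].FC(F)(F)[N:7]=[CH2:4]>>FC(F)(F)[N:7]1[CH2:3][N:9]=[CH:6][CH2:4]1`?

As drawn, from left to right, this step is a 1,3-dipolar cycloaddition of a nitrile ylide to an imine.

What does each reactant bring? The nitrile ylide `[CH:6]#[N+:9][CH2-:3]` has a terminal carbon, C6, bearing one hydrogen and joined by a triple bond to N9, which holds the formal positive charge. Its other end, C3, is a methylene carbon with the formal negative charge. The imine `[CH2:4]=[N:7]C(F)(F)F` has a methylene end, C4, joined by a double bond to N7, and the trifluoromethyl group sits on N7.

Which bonds are new on the product side? Two bonds form. C6-C4 forms between the terminal carbon of the ylide and the methylene end of the imine, and C3-N7 forms between the methylene end of the ylide and the imine nitrogen.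

Which bonds are gone? No bond vanishes outright in the drawing. C4-N7 drops to a single bond, and the carbon-nitrogen triple bond of the ylide becomes a double bond.

What is the product? The product `FC(F)(F)N1CC=NC1` is a molecule with a five-membered ring and no formal charges.

The geometries, the harmonic frequencies and the energies all come from one level, B3LYP-D3(BJ)/def2-SVP in the gas phase; a reaction energy here is the product side's energy less the reactant side's, taken between the separate, relaxed molecules of the two sides; in this class two molecules become one.

The electronic reaction energy of this step, -68.9 kcal/mol, becomes -62.7 kcal/mol with zero-point energy: the correction amounts to +6.2 kcal/mol.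

Every vibration keeps some energy even at absolute zero, its zero-point energy; two molecules end as one, so free motion has turned into further vibrations, and the product side holds more zero-point energy.

Taking every class together, over 22,029 computed steps in which two molecules become one, none larger than 28 non-hydrogen atoms, the corrections centre on a median of +4.5 kcal/mol, with four in five between +3.4 kcal/mol and +5.6 kcal/mol; without a class to go by, the estimate is the electronic reaction energy plus 4.5 kcal/mol, give or take 1.1 kcal/mol. That margin comes from the classes counted, most of them cycloadditions, and holds less often outside them.

Among 45 counted steps of this class the median correction is +5.9 kcal/mol; +5.7 kcal/mol to +6.5 kcal/mol holds four in five; this step lies inside that range.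

On a further step of the class the estimate of the reaction energy with zero-point energy is its electronic reaction energy plus 5.9 kcal/mol, give or take 0.6 kcal/mol (how far that range reaches from its median); the margins told here describe the correction's spread, not the reaction energy's accuracy.

On this step, by the count of molecules alone, -68.9 kcal/mol plus 4.5 kcal/mol gives -64.4 kcal/mol, 1.7 kcal/mol from the computed -62.7 kcal/mol: outside the count's margin of 1.1 kcal/mol.

Worked with the class's median, -68.9 kcal/mol plus 5.9 kcal/mol comes to -63.0 kcal/mol, 0.3 kcal/mol from the computed -62.7 kcal/mol, inside the class's margin of 0.6 kcal/mol; here the class's rule comes nearer.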